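Two bonds to track in `N#Cc1ccc([N+:9](=[CH2:1])[CH-:10]/[CH:2]=[CH:6]\[CH3:8])cc1>>N#Cc1ccc([N:9]([CH3:1])/[CH:10]=[CH:2]\[CH:6]=[CH2:8])cc1`: H8-C1 forms and H8-C8 breaks. H8 leaves the methyl carbon C8 at one end of the chain and arrives on C1, the methylene carbon on N9. The chain between them reorganises as drawn: N9-C1 drops to a single bond, C2-C10 rises to a double bond, C6-C2 drops to a single bond and C8-C6 rises to a double bond. The formal charges on N9 and C10 are gone in the product.

The step drawn here, read from left to right, is a [1,6] shift of hydrogen from a methyl group, cis to the dipole on the far carbon of the vinyl group, to the methylene end of a vinyl azomethine ylide, giving an N-methyl-1-aminodiene.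

How high is the barrier for this? And which number do I mean by that, given that one saddle point can be quoted in several ways? Where does it stand from one kind of energy to the next, and from one level to the next?

Here the level is ωB97M-V/def2-TZVP//B3LYP-D3(BJ)/def2-SVP in the gas phase, energies are told in electronic energy and a barrier is measured from the reactant at its lowest located minimum, save where something else is named. The starting number for this hydrogen shift is a barrier that comes to 7.1 kcal/mol in electronic energy above the reactant at its lowest located minimum at ωB97M-V/def2-TZVP//B3LYP-D3(BJ)/def2-SVP in the gas phase.

Now up the ladder of energy kinds, one rung at a time. Zero-point energy comes in on the next rung, and the step then has a barrier that comes to 5.8 kcal/mol in electronic energy with zero-point energy above the reactant at its lowest located minimum at ωB97M-V/def2-TZVP//B3LYP-D3(BJ)/def2-SVP in the gas phase. Enthalpy is the rung above, where the step has a barrier that comes to 4.8 kcal/mol in enthalpy above the reactant at its lowest located minimum at ωB97M-V/def2-TZVP//B3LYP-D3(BJ)/def2-SVP in the gas phase.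

The free energy of activation is the Gibbs energy gap between the saddle point and the reactant, the quantity that transition state theory puts into the rate constant. With the harmonic treatment, the step has a barrier that comes to 7.5 kcal/mol in free energy (harmonic, 1 atm) above the reactant at its lowest located minimum at ωB97M-V/def2-TZVP//B3LYP-D3(BJ)/def2-SVP in the gas phase. Low modes are the next thing to vary, and the step then shows a barrier that comes to 7.1 kcal/mol in free energy (low modes after Grimme, 1 atm) above the reactant at its lowest located minimum at ωB97M-V/def2-TZVP//B3LYP-D3(BJ)/def2-SVP in the gas phase. The standard state comes last on this ladder, and the harmonic treatment there stands at a barrier that comes to 7.5 kcal/mol in free energy (harmonic, 1 M) above the reactant at its lowest located minimum at ωB97M-V/def2-TZVP//B3LYP-D3(BJ)/def2-SVP in the gas phase. The treatment after Grimme, at that same standard state, stands at a barrier that comes to 7.1 kcal/mol in free energy (low modes after Grimme, 1 M) above the reactant at its lowest located minimum at ωB97M-V/def2-TZVP//B3LYP-D3(BJ)/def2-SVP in the gas phase.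

Now the same geometries under other levels. With the saddle point and the minima on both sides kept as optimised at B3LYP-D3(BJ)/def2-SVP, the barrier in electronic energy above the reactant at its lowest located minimum in the gas phase comes to 4.8 kcal/mol at B3LYP-D3(BJ)/def2-SVP, 5.0 kcal/mol at B3LYP-D3(BJ)/6-31G(d), 6.8 kcal/mol at M06-2X/6-311+G(d,p), 5.1 kcal/mol at PBE0-D3(BJ)/def2-TZVP and 7.1 kcal/mol at ωB97M-V/def2-TZVP. One shift to note from that line-up: set against B3LYP-D3(BJ)/def2-SVP, M06-2X/6-311+G(d,p)//B3LYP-D3(BJ)/def2-SVP raises the barrier, counted from the reactant at its lowest located minimum, by 2.0 kcal/mol; both barriers are in electronic energy in the gas phase.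

Last, the continuum solvents. The barrier, counted from the reactant at its lowest located minimum, moves by 0.1 kcal/mol on the way from the gas phase into the SMD (solvation model based on density) continuum model of acetonitrile, at B3LYP-D3(BJ)/def2-SVP, in electronic energy: the two values count as about the same, and the barrier, counted from the reactant at its lowest located minimum, moves by 0.1 kcal/mol on the way from the gas phase into the SMD (solvation model based on density) continuum model of toluene, at B3LYP-D3(BJ)/def2-SVP, in electronic energy: the two values count as about the same.

Now where the step leads. The step has a reaction energy that comes to -32.6 kcal/mol in electronic energy between the minima at the two ends of the path at ωB97M-V/def2-TZVP//B3LYP-D3(BJ)/def2-SVP in the gas phase. It also shows a reaction energy that comes to -28.6 kcal/mol in electronic energy between the minima at the two ends of the path at B3LYP-D3(BJ)/def2-SVP in the gas phase.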